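Start with the structures: `N#CC[C:2]#[N+:3][S-:7].CC[CH:8]=[C:5](C)C>>CC[C@@H:8]1[C:2](CC#N)=[N:3][S:7][C:5]1(C)C`. C2 carries a cyanomethyl group and is joined to N3, which links it to the terminal S7. On the alkene, C8 bears an ethyl group and one hydrogen, while C5 bears two methyl groups.

As drawn, from left to right, this step is a 1,3-dipolar cycloaddition of a nitrile sulfide to an alkene.

Which bonds change? The new bonds are C2-C8 and S7-C5, and C8-C5 drops to a single bond. The drawn triple bond C2-N3 appears as a double bond in the product. The product as drawn holds a five-membered ring.

What would one forecast from this alone? From the structures one would expect a reactive dipole that bends easily. The forecaster reasoned that the three alkyl groups on the alkene would favour reaction. The forecaster judged that the ethyl group on C8 and the two methyl groups on C5 would work against it, and it concluded that the barrier should sit between these two pulls. The forecaster reasoned that two new sigma bonds would replace two pi bonds, one of an unstable dipole and one of the alkene. It expected a strong release of energy, tempered by the loss of a stabilized alkene.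

How high is the climb? The level is ωB97M-V/def2-TZVP//B3LYP-D3(BJ)/def2-SVP in the gas phase and the energies are given in electronic energy, unless something else is named; a barrier is counted from the separated molecules. The calculation arrives at an 8.9 kcal/mol barrier in electronic energy above the separated molecules at ωB97M-V/def2-TZVP//B3LYP-D3(BJ)/def2-SVP in the gas phase. The blind forecast of 13.0 kcal/mol for the barrier in electronic energy above the separated molecules at ωB97M-V/def2-TZVP//B3LYP-D3(BJ)/def2-SVP in the gas phase was 4.1 kcal/mol too high.

From where else can the count start? The two partners also form a complex, and from that minimum the saddle point stands at a 16.6 kcal/mol barrier in electronic energy above the complex of the two partners at ωB97M-V/def2-TZVP//B3LYP-D3(BJ)/def2-SVP in the gas phase. The level used for the geometries offers the same pair of starting points. Counted from the complex of the two partners the barrier in electronic energy at B3LYP-D3(BJ)/def2-SVP in the gas phase is 9.7 kcal/mol higher than counted from the separated molecules. Keep basis-set superposition in mind: with a double-zeta basis, partners that sit close use each other's basis functions, so the complex and the saddle point both come out a few kcal/mol too low relative to the separated molecules.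

What do other levels make of the same geometries? With the saddle point and the minima on both sides kept as optimised at B3LYP-D3(BJ)/def2-SVP, the barrier in electronic energy above the separated molecules in the gas phase comes to 3.6 kcal/mol at B3LYP-D3(BJ)/def2-SVP, 3.6 kcal/mol at B3LYP-D3(BJ)/6-31G(d), 8.1 kcal/mol at M06-2X/6-311+G(d,p), 6.0 kcal/mol at PBE0-D3(BJ)/def2-TZVP and 8.9 kcal/mol at ωB97M-V/def2-TZVP. The basis comes first: in electronic energy in the gas phase, the change from B3LYP-D3(BJ)/def2-SVP to B3LYP-D3(BJ)/6-31G(d)//B3LYP-D3(BJ)/def2-SVP moves the barrier, counted from the separated molecules, by 0.0 kcal/mol, which counts as about the same. Turning to another functional and basis, in electronic energy in the gas phase, the change from B3LYP-D3(BJ)/def2-SVP to M06-2X/6-311+G(d,p)//B3LYP-D3(BJ)/def2-SVP raises the barrier, counted from the separated molecules, by 4.5 kcal/mol. With a third functional, in electronic energy in the gas phase, the change from B3LYP-D3(BJ)/def2-SVP to PBE0-D3(BJ)/def2-TZVP//B3LYP-D3(BJ)/def2-SVP raises the barrier, counted from the separated molecules, by 2.4 kcal/mol.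

Where does the step lead? The step has a reaction energy in electronic energy between the separate, relaxed molecules of the two sides at ωB97M-V/def2-TZVP//B3LYP-D3(BJ)/def2-SVP in the gas phase that comes to -58.5 kcal/mol. The blind forecast of -42.0 kcal/mol for the reaction energy in electronic energy between the separate, relaxed molecules of the two sides at ωB97M-V/def2-TZVP//B3LYP-D3(BJ)/def2-SVP in the gas phase was 16.5 kcal/mol too high. The path shows a reaction energy in electronic energy between the minima at the two ends of the path at ωB97M-V/def2-TZVP//B3LYP-D3(BJ)/def2-SVP in the gas phase that comes to -49.6 kcal/mol. The geometry's level gives a reaction energy in electronic energy between the minima at the two ends of the path at B3LYP-D3(BJ)/def2-SVP in the gas phase that comes to -39.0 kcal/mol.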